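Take the reaction `C=C/[CH:4]=[N+:9](/C)[O-:6].C[C:3](C)=[CH:8]C(F)F>>C=C[C@@H:4]1[N:9](C)[O:6][C:3](C)(C)[C@@H:8]1C(F)F` and look at what sits on the reacting atoms. C4 carries a vinyl group and one hydrogen. Its neighbour N9 carries a methyl group and O6; N9 bears the positive formal charge and O6 the negative one. On the other molecule, C3 carries two methyl groups, and C8 carries a difluoromethyl group and one hydrogen. What has to change? C4-C8 forms and O6-C3 forms, while C4-N9 drops to a single bond and C8-C3 drops to a single bond. You can count the ring in the product: C4, N9, O6, C3 and C8, five atoms. The step drawn here, read from left to right, is a 1,3-dipolar cycloaddition of a nitrone to an alkene.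

Where do the energies come from? The saddle point and the minima on both sides were optimised at B3LYP-D3(BJ)/def2-SVP, and every other level in this case is a single point on those geometries. What is open, then? How high is the barrier at each level, what is the reaction energy, and how far does each level stand from the geometry's own?

One convention before any energy: what follows is electronic energy at B3LYP-D3(BJ)/def2-SVP in the gas phase, with each barrier counted from the separated molecules, wherever nothing else is named. The calculation opens with a barrier of 8.3 kcal/mol in electronic energy above the separated molecules at B3LYP-D3(BJ)/def2-SVP in the gas phase. And the whole step? It comes out with a reaction energy of -26.0 kcal/mol in electronic energy between the separate, relaxed molecules of the two sides at B3LYP-D3(BJ)/def2-SVP in the gas phase.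

Now take two levels that share a functional and differ in basis set. How high is the barrier with the Pople basis set? You find a barrier of 20.2 kcal/mol in electronic energy above the separated molecules at B3LYP/6-31G(d)//B3LYP-D3(BJ)/def2-SVP in the gas phase. Beside it stands a reaction energy of -17.6 kcal/mol in electronic energy between the separate, relaxed molecules of the two sides at B3LYP/6-31G(d)//B3LYP-D3(BJ)/def2-SVP in the gas phase. Going from B3LYP-D3(BJ)/def2-SVP to B3LYP/6-31G(d)//B3LYP-D3(BJ)/def2-SVP, in electronic energy in the gas phase, raises the barrier, counted from the separated molecules, by 11.9 kcal/mol.

And with the other basis set? Next comes a barrier of 19.8 kcal/mol in electronic energy above the separated molecules at B3LYP/def2-SVP//B3LYP-D3(BJ)/def2-SVP in the gas phase. With it goes a reaction energy of -16.6 kcal/mol in electronic energy between the separate, relaxed molecules of the two sides at B3LYP/def2-SVP//B3LYP-D3(BJ)/def2-SVP in the gas phase. Going from B3LYP-D3(BJ)/def2-SVP to B3LYP/def2-SVP//B3LYP-D3(BJ)/def2-SVP, in electronic energy in the gas phase, raises the barrier, counted from the separated molecules, by 11.5 kcal/mol.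

That leaves two levels, each with its own functional and its own basis set. What does the first of them give? You get a barrier of 13.5 kcal/mol in electronic energy above the separated molecules at ωB97M-V/def2-TZVP//B3LYP-D3(BJ)/def2-SVP in the gas phase, and for the whole step a reaction energy of -31.9 kcal/mol in electronic energy between the separate, relaxed molecules of the two sides at ωB97M-V/def2-TZVP//B3LYP-D3(BJ)/def2-SVP in the gas phase. Going from B3LYP-D3(BJ)/def2-SVP to ωB97M-V/def2-TZVP//B3LYP-D3(BJ)/def2-SVP, in electronic energy in the gas phase, raises the barrier, counted from the separated molecules, by 5.2 kcal/mol.

And the second of them? The saddle point now stands at a barrier of 14.3 kcal/mol in electronic energy above the separated molecules at ωB97X-D/6-311+G(d,p)//B3LYP-D3(BJ)/def2-SVP in the gas phase, and the whole step comes to a reaction energy of -28.3 kcal/mol in electronic energy between the separate, relaxed molecules of the two sides at ωB97X-D/6-311+G(d,p)//B3LYP-D3(BJ)/def2-SVP in the gas phase. Going from B3LYP-D3(BJ)/def2-SVP to ωB97X-D/6-311+G(d,p)//B3LYP-D3(BJ)/def2-SVP, in electronic energy in the gas phase, raises the barrier, counted from the separated molecules, by 6.0 kcal/mol.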